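Take the drawing and look at what sits on the reacting atoms: `CO[C:2]1=[C:7](C)[C@@:5]2(C)[CH:8]=[CH:10][C@@H:11]1[O:1][C:4]2=O>>CO[c:2]1[cH:11][cH:10][cH:8][c:5](C)[c:7]1C.O=[C:4]=[O:1]`. The step drawn here, read from left to right, is a retro-Diels-Alder loss of carbon dioxide from the bicyclic adduct of a 2-pyrone and an alkyne.

What do you see at the two ends of the bridge? C5 carries a methyl group and is bonded to C4, C7 and C8; C11 carries a hydrogen and is bonded to O1, C2 and C10. Next to them, C7 bears a methyl group of its own and C2 a methoxy group, and these two carbons are joined by a double bond, as are C8 and C10. The bridge itself is an ester link from C5 to C11, made of C4 with its carbonyl oxygen and O1. What stands on the right? You get `CO[c:2]1[cH:11][cH:10][cH:8][c:5](C)[c:7]1C`, a benzene ring built from C2, C7, C5, C8, C10 and C11, and `O=[C:4]=[O:1]`, made of C4, O1 and the carbonyl oxygen. Which bonds are gone? C5-C4 and C11-O1 break. Which are new? No pair of atoms is joined here that was unjoined on the left. C5-C8, C5-C7, C10-C11 and C11-C2, single on the left, gain double-bond character in the ring, and O1-C4 rises to a double bond. C8-C10 and C7-C2, double on the left, are bonds of the benzene ring on the right.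

By reaction energy is meant the difference between the separate, relaxed molecules of the two sides; the comparison is of electronic energies in the gas phase; both levels are run on one set of geometries, from B3LYP-D3(BJ)/def2-SVP. At B3LYP/def2-SVP this step's reaction energy is -55.2 kcal/mol; at B3LYP-D3(BJ)/def2-SVP it is -48.9 kcal/mol; that is a shift of +6.3 kcal/mol. Among the 367 steps counted for this class, the median shift is +5.7 kcal/mol, with eight of ten between +5.4 kcal/mol and +6.4 kcal/mol; this step is among those counted and lies inside that span. With a further step of this class in hand, the class's rule gives its reaction energy at B3LYP-D3(BJ)/def2-SVP as the one at B3LYP/def2-SVP plus 5.7 kcal/mol, give or take 0.7 kcal/mol (how far the span above reaches from its median); what the margin covers is the shift's spread among the counted steps, not the error of either level. On this step: -55.2 kcal/mol plus 5.7 kcal/mol gives -49.5 kcal/mol; the calculation at B3LYP-D3(BJ)/def2-SVP has -48.9 kcal/mol, a gap of 0.6 kcal/mol, inside the margin.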